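Note to self: start with what hangs on the reacting atoms in `c1coc([C@@H:4]([CH:1]=[CH2:8])[O:6][C:9]#[N:2])c1>>c1coc(/[CH:4]=[CH:1]/[CH2:8][N:2]=[C:9]=[O:6])c1`. As drawn, C4 carries a furan ring, joined through the ring carbon next to the furan oxygen, along with one hydrogen, the vinyl carbon C1 and the oxygen O6, so C4 is a stereocentre. O6 links C4 to the cyano group, where C9 is triple-bonded to N2. C1 bears one hydrogen and is double-bonded to C8, a methylene end with no substituent. As drawn, from left to right, this step is a [3,3]-sigmatropic rearrangement of an allylic cyanate or thiocyanate to an isocyanate or isothiocyanate.

Now the changes, going through the labelled atoms. Read the reactant as a chain: C8, C1, C4, O6, C9, N2. Its two ends are C8 and N2, and the new bond N2-C8 forms between them. O6-C4 breaks, which takes the oxygen off the carbon that bears the furan ring. C4-C1 rises to a double bond and C1-C8 drops to a single bond, so the carbon-carbon double bond has moved along the allyl unit by one position. In the cyanate part, C9-O6 rises to a double bond, and N2-C9 goes from triple to double. At the saddle point the reacting atoms C4, C1, C8, N2, C9 and O6 form a ring of six atoms. In `[O:6]=[C:9]=[N:2][CH2:8]/[CH:1]=[CH:4]/c1ccco1` the furan ring is unchanged and sits on C4, now an alkene carbon with one hydrogen, in a double bond drawn trans, and the methylene C8 bears N2 of the new isocyanate group.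

The geometries come from B3LYP-D3(BJ)/def2-SVP; the barriers, electronic energies in the gas phase, count from the reactant at its lowest located minimum. 13.4 kcal/mol at M06-2X/def2-TZVP, 12.3 kcal/mol at ωB97M-V/def2-TZVP: this step's barrier moves by -1.1 kcal/mol between the two. Among the 165 steps of its class computed alike the median move is -2.2 kcal/mol; between -2.8 kcal/mol and -1.1 kcal/mol lie eight of ten: this step lies at the upper edge of that span. In eight of ten or more of these steps the class's median, added to the barrier at M06-2X/def2-TZVP, gave the barrier at ωB97M-V/def2-TZVP to within 1.1 kcal/mol: on a next step of the class computed alike allow for that much. For this step too the sum came within the allowance: 11.2 kcal/mol, 1.1 kcal/mol from its barrier at ωB97M-V/def2-TZVP.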